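`C/[C:9](O)=[CH:7]\[CH:4]=O`

The ring in which the bonds change has four atoms: H4, C4, C7 and C9. The reaction as drawn is `C/[C:9](O)=[CH:7]\[CH:4]=O>>C[C@@H:9](O)[CH:7]=[C:4]=O`. As a synthetic chemist I read the drawing the plain way. On the left, C4 is an aldehyde carbon: it carries H4 and a doubly bonded oxygen, and a single bond joins it to C7. C7 carries its own hydrogen and has a double bond to C9, and C9 carries a methyl group and a hydroxyl group. On the right, the former H4 sits on C9, which now has four single bonds, and C4 has double bonds to both C7 and its oxygen. C4 and C9 are both joined to C7, so H4 moves between two carbons that are one atom apart. C9-H4 forms and C4-H4 breaks. C4-C7 rises to a double bond, and C9-C7 drops to a single bond. A drawing gives no energy, and that is what I want from the calculation.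

Two ground rules come in here. In what comes next, barriers are counted from the minimum at the reactant end of the path; unless something else is named they are given in electronic energy, in the gas phase, at B3LYP-D3(BJ)/def2-SVP. Charges are IAO charges and bond orders are Wiberg bond orders in the IAO basis.

The bonds to watch along the path are C9-H4 and C4-H4. In the computed path, at 7% of the stretch of the path in which the bonds change the electronic energy at B3LYP-D3(BJ)/def2-SVP in the gas phase is 50.4 kcal/mol above the minimum at the reactant end of the path, with C9-H4 at 1.94 Å (bond order 0.05), C4-H4 at 1.16 Å (0.82).

How high is the climb for moving H4 from C4 to C9? For this shift the calculation arrives at a barrier in electronic energy above the minimum at the reactant end of the path at B3LYP-D3(BJ)/def2-SVP in the gas phase that comes to 60.1 kcal/mol. Right beside it stands a barrier in electronic energy above the minimum at the reactant end of the path at ωB97M-V/def2-TZVP//B3LYP-D3(BJ)/def2-SVP in the gas phase that comes to 62.0 kcal/mol.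

Where does the transition state lie? The transition state comes at 43% of the stretch of the path in which the bonds change, and judged by how far the bond changes have come, the transition state is early.

In how many stages does the change happen? The path has a single stage.

Do C9-H4 and C4-H4 change together or one after the other? C9-H4 reaches half of its change at 53% of the stretch of the path in which the bonds change, and C4-H4 reaches half of its change at 47% of that stretch.

The next place to check is again the pair of bonds to H4, C9-H4 and C4-H4. Along the computed path, at 79% of the stretch of the path in which the bonds change the electronic energy at B3LYP-D3(BJ)/def2-SVP in the gas phase is 42.3 kcal/mol above the minimum at the reactant end of the path, with C9-H4 at 1.20 Å (bond order 0.78), C4-H4 at 1.75 Å (0.09).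

At 79% of that stretch the path is not yet at its end: the energy there lies 30.8 kcal/mol above the minimum at the product end of the path. The calculation finds a reaction energy in electronic energy between the minima at the two ends of the path at B3LYP-D3(BJ)/def2-SVP in the gas phase that comes to 11.5 kcal/mol.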